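At the reactant end of the path, every bond is as drawn in the two partners, `[CH2:7]=[O+:5][O-:8]` and `Brc1ccc(C[OH:1])cc1`. In the carbonyl oxide, C7 carries two hydrogens and a double bond to O5. O5 bears the positive formal charge and a single bond to O8, and O8 bears the negative formal charge. The alcohol is built on a benzene ring of six carbons, with bromine on one ring carbon and a methylene group on the carbon opposite. That methylene group holds O1, and O1 holds H1.

Written out with all its labels, the step is `[CH2:7]=[O+:5][O-:8].Brc1ccc(C[OH:1])cc1>>Brc1ccc(C[O:1][CH2:7][O:5][OH:8])cc1`. As drawn, from left to right, this step is a gas-phase addition of the O-H bond of a single water or alcohol molecule across a carbonyl oxide.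

Reading across the arrow, two bonds form, C7-O1 and O8-H1, and one breaks, O1-H1. So H1 moves from O1 to O8. C7 ends up joined to both O1 and O5, O5 stays joined to O8, and the new chain runs from O1 through C7 and O5 to O8. In the drawing, C7-O5 drops to a single bond, and both formal charges are gone on the right-hand side. The bromine, the ring and the methylene group stand alike on both sides.

What follows is electronic energy at B3LYP-D3(BJ)/def2-SVP in the gas phase wherever nothing else is named, with each barrier counted from the complex of the two partners. The bond orders are of Wiberg's kind, in the IAO basis. The path runs in one stage.

The atoms to watch are C7, O1, O8 and H1. How long are C7-O1, O8-H1 and O1-H1 on the climb, and where does the energy stand there? 25% into the stretch of the path in which the bonds change, the electronic energy at B3LYP-D3(BJ)/def2-SVP in the gas phase stands at 7.5 kcal/mol above the complex of the two partners; C7-O1 is 2.09 Å long (bond order 0.27), O8-H1 is 1.57 Å long (0.21), O1-H1 is 1.03 Å long (0.67).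

Where does the transition state lie? The transition state lies at 32% of the stretch of the path in which the bonds change.

How high is that saddle point? The calculation finds a 7.8 kcal/mol barrier in electronic energy above the complex of the two partners at B3LYP-D3(BJ)/def2-SVP in the gas phase. Beside it stands a 6.8 kcal/mol barrier in electronic energy above the complex of the two partners at ωB97M-V/def2-TZVP//B3LYP-D3(BJ)/def2-SVP in the gas phase.

How far have C7-O1, O8-H1 and O1-H1 moved in bond order at that point? The three forming and breaking bonds have made 23% of their change in bond order at the transition state, on average: by that measure (under 40% early, over 60% late) it is early; where it lies on the way, in per cent of the stretch, is another measure.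

Now to C7, O8 and H1 once more. Past the saddle point, what has become of C7-O1, O8-H1 and O1-H1? 77% into the stretch of the path in which the bonds change, the electronic energy at B3LYP-D3(BJ)/def2-SVP in the gas phase stands at 19.9 kcal/mol below the complex of the two partners; C7-O1 is 1.58 Å long (bond order 0.85), O8-H1 is 0.99 Å long (0.74), O1-H1 is 1.63 Å long (0.13). The point at 77% of that stretch is not the path's end: its energy stands 19.0 kcal/mol above the minimum at the product end of the path. The calculation closes with a reaction energy in electronic energy between the minima at the two ends of the path at B3LYP-D3(BJ)/def2-SVP in the gas phase that comes to -38.9 kcal/mol.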